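`C[C:2]#[N+:4][S-:8].CCO[CH:9]=[C:5](C)C>>CCO[C@@H:9]1[C:2](C)=[N:4][S:8][C:5]1(C)C`

`C[C:2]#[N+:4][S-:8].C[C:5](C)=[CH:9]CC#N>>C[C:2]1=[N:4][S:8][C:5](C)(C)[C@@H:9]1CC#N`

As drawn, from left to right, either reaction is a 1,3-dipolar cycloaddition of a nitrile sulfide to an alkene.

The single change between the two structures is the group on C9 of the alkene: an ethoxy group, bound through its oxygen, in the ethoxy member, and a cyanomethyl group, bound through its methylene carbon, in the cyanomethyl member. That group sits directly on a reacting atom: C9 is one end of the new bond C2-C9. Besides this group, C9 carries one hydrogen and is double-bonded to C5, which bears two methyl groups. The partner is the same nitrile sulfide in both members: a chain of C2, N4 and S8, with a methyl group on C2, a triple bond C2-N4, a formal positive charge on N4 and a formal negative charge on S8. Two bonds form in both reactions, C2-C9 and S8-C5, and none is lost outright. C9-C5 drops to a single bond, and C2-N4 goes from triple to double. Each product is a neutral five-membered ring of three carbons, one nitrogen and one sulfur. Read round from C2, the ring runs through N4, S8, C5 and C9. C2 keeps its methyl group, C5 its two methyl groups, and C9 its hydrogen and its ethoxy or cyanomethyl group.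

The two barriers have the same kind of zero: the separated molecules; all barriers here come from one level, B3LYP-D3(BJ)/def2-SVP, in the gas phase; no lower barrier is named where the two lie within 1.0 kcal/mol; one set of geometries, from B3LYP-D3(BJ)/def2-SVP, serves both kinds of energy, and the harmonic frequencies come from there too; for the free energies every molecule counts as an ideal gas at 1 atm and 298.15 K; two freely moving molecules have become one body at the saddle point, which trades translation and rotation for vibration, and the free energy counts this trade where the electronic energy does not. The ethoxy member comes to a barrier of 9.8 kcal/mol in electronic energy, the cyanomethyl member to one of 5.7 kcal/mol; the gap is 4.1 kcal/mol, and the lower barrier is the cyanomethyl member's. The ethoxy member's barrier stands at 23.1 kcal/mol and the cyanomethyl member's at 18.9 kcal/mol in free energy; the cyanomethyl member's is the lower by 4.2 kcal/mol. The ethoxy member's barrier moves by +13.3 kcal/mol from electronic energy to free energy, the cyanomethyl member's by +13.2 kcal/mol; taken as the cyanomethyl member's barrier less the ethoxy member's, the gap is -4.1 kcal/mol in electronic energy and -4.2 kcal/mol in free energy, a move of 0.1 kcal/mol. Over 522 counted pairs, made of 364 reactions of this class, by size, the median move is 13.0 kcal/mol for a barrier and 0.5 kcal/mol for a gap, and eight gaps of ten move by 1.0 kcal/mol or less; the order that is called in electronic energy, in 284 pairs, stands in free energy in 229, is turned round in 1 and is too close to call in 54; this pair is one of those counted. Where a further pair of the class comes in, carry the gap over from electronic energy to free energy unchanged and allow 1.0 kcal/mol, which covers eight cases of ten; a barrier by itself moves by 13.0 kcal/mol in the median, at least twice as far as a gap (0.5 kcal/mol); these numbers are on the change of the kind of energy alone, not on how true the harmonic treatment is. Worked on this pair: a move of 0.1 kcal/mol, within the allowance of 1.0 kcal/mol; the order of the two holds, with the cyanomethyl member the lower in electronic energy as in free energy.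

How often such an estimate holds was counted on some computed cases of the class; for further cases it may hold less often.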